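How high is the barrier of this step, and which of its numbers should I quote?

Start with the groups on the reacting atoms in `CC[CH:1]=[N+:5]=[N-:3].CCOC(=O)[C:6]#[CH:2]>>CCOC(=O)[C:6]1=[CH:2][N:3]=[N:5][C@H:1]1CC`. C1 is the diazo carbon, and it carries an ethyl group and one hydrogen. N5 is bonded to C1, and N3 ends the chain. C6 is the alkyne carbon that carries the ester group, and C2 is the alkyne carbon with the hydrogen.

As drawn, from left to right, this step is a 1,3-dipolar cycloaddition of a diazo compound to an alkyne.

Two bonds form, C1-C6 and N3-C2. C1-N5 drops to a single bond, and C6-C2 drops to a double bond. The product ring holds five atoms: C1, C6, C2, N3 and N5.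

Before any number, think about what the structures alone suggested to someone with no calculation. The forecaster reasoned that C1 was the nucleophilic end of the dipole and that the ester made the alkyne electron-poor. It expected that match to keep the barrier down. The forecaster judged the join of C1 to C6 the less favored orientation of the two. It expected that choice to add a little to the barrier. The forecaster reasoned that two pi bonds would be traded for two sigma bonds. It expected that exchange to release energy.

Now the numbers, and one saddle point can carry several correct ones. First the convention: unless the sentence names something else, read every energy as electronic energy at ωB97M-V/def2-TZVP on geometries from B3LYP-D3(BJ)/def2-SVP in the gas phase and every barrier as measured from the separated molecules. The step has an 8.5 kcal/mol barrier at ωB97M-V/def2-TZVP//B3LYP-D3(BJ)/def2-SVP in the gas phase, in electronic energy, above the separated molecules. The blind forecast of 14.0 kcal/mol for the barrier in electronic energy above the separated molecules at ωB97M-V/def2-TZVP//B3LYP-D3(BJ)/def2-SVP in the gas phase was 5.5 kcal/mol too high.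

Next we go through the kinds of energy. The zero-point term comes in with a 9.6 kcal/mol barrier at ωB97M-V/def2-TZVP//B3LYP-D3(BJ)/def2-SVP in the gas phase, in electronic energy with zero-point energy, above the separated molecules. Enthalpy gives a 9.2 kcal/mol barrier at ωB97M-V/def2-TZVP//B3LYP-D3(BJ)/def2-SVP in the gas phase, in enthalpy, above the separated molecules. Free energy gives a 21.9 kcal/mol barrier at ωB97M-V/def2-TZVP//B3LYP-D3(BJ)/def2-SVP in the gas phase, in free energy (harmonic, 1 atm), above the separated molecules. Grimme's handling of the low modes gives a 22.8 kcal/mol barrier at ωB97M-V/def2-TZVP//B3LYP-D3(BJ)/def2-SVP in the gas phase, in free energy (low modes after Grimme, 1 atm), above the separated molecules.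

The standard state of a free energy for a dissolved substance is the fixed concentration at which every species is counted. On that footing the step has a 20.0 kcal/mol barrier at ωB97M-V/def2-TZVP//B3LYP-D3(BJ)/def2-SVP in the gas phase, in free energy (harmonic, 1 M), above the separated molecules. With Grimme's low modes it has a 20.9 kcal/mol barrier at ωB97M-V/def2-TZVP//B3LYP-D3(BJ)/def2-SVP in the gas phase, in free energy (low modes after Grimme, 1 M), above the separated molecules.

Where else can the count begin? A second starting point gives a 13.3 kcal/mol barrier at ωB97M-V/def2-TZVP//B3LYP-D3(BJ)/def2-SVP in the gas phase, in electronic energy, above the complex of the two partners. The free-energy count from that complex gives a 15.5 kcal/mol barrier at ωB97M-V/def2-TZVP//B3LYP-D3(BJ)/def2-SVP in the gas phase, in free energy (harmonic, 1 M), above the complex of the two partners.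

Last, where does the step lead?

The path ends with a reaction energy of -59.9 kcal/mol at ωB97M-V/def2-TZVP//B3LYP-D3(BJ)/def2-SVP in the gas phase, in electronic energy, between the minima at the two ends of the path. The smaller basis gives a reaction energy of -55.9 kcal/mol at B3LYP-D3(BJ)/def2-SVP in the gas phase, in electronic energy, between the minima at the two ends of the path. The relaxed molecules give a reaction energy of -64.6 kcal/mol at ωB97M-V/def2-TZVP//B3LYP-D3(BJ)/def2-SVP in the gas phase, in electronic energy, between the separate, relaxed molecules of the two sides. The blind forecast of -47.0 kcal/mol for the reaction energy in electronic energy between the separate, relaxed molecules of the two sides at ωB97M-V/def2-TZVP//B3LYP-D3(BJ)/def2-SVP in the gas phase was 17.6 kcal/mol too high.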